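`C[C:3](C)=[NH:8].C[CH:9](N)N>>C[C:3](C)([NH2:8])[C:9](C)(N)N` Of the imine nitrogen in the three places along the path, is it most negative at the transition state?

As drawn, an imine of acetone bearing an unsubstituted nitrogen meets a diamine whose central carbon holds a methyl group, two amino groups and one hydrogen. In the product `C[C:3](C)([NH2:8])[C:9](C)(N)N` that hydrogen sits on the former imine nitrogen and the two carbon centres are joined. C9-C3 forms, H9-N8 forms and C9-H9 breaks, and the reacting atoms make a ring of four atoms at the transition state. In the calculation, at the reactant end of the path the two partners lie side by side in one complex.

Reactant end of the path, transition state, product end: in that order, the named atoms' IAO charges, at B3LYP-D3(BJ)/def2-SVP, in e: C9 0.12, 0.09, 0.22; H9 0.11, 0.30, 0.21; N8 -0.45, -0.66, -0.55; C3 0.21, 0.17, 0.14. N8 is the nitrogen drawn with a double bond to the carbon that bears two methyl groups, and at the transition state N8 is more negative than at the reactant end of the path, by 0.21 e, and than at the product end, by 0.11 e. H9 is the lone hydrogen on the carbon between the two amino groups, and the largest shift toward positive charge among the named atoms on the way to the transition state is H9's: 0.19 e. Taken together, the named atoms bear more charge, whatever its sign, at the transition state than at either end of the path.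

Again reactant end, transition state, product end of the path: the Wiberg orders (IAO basis, at B3LYP-D3(BJ)/def2-SVP) of the bonds that change: C9-C3 0.00, 0.29, 0.91; H9-N8 0.01, 0.30, 0.93; C9-H9 0.92, 0.16, 0.00; C3-N8 1.92, 1.08, 1.00. The synchronicity at the transition state is 0.65: it is counted only over the bonds that form or break (C9-C3, H9-N8 and C9-H9), not over those that only change their order, and 1 would mean that all of them have gone through the same share of their change in bond order. Reactant end of the path, transition state, product end: in that order, the sum of the Wiberg orders of the changing bonds that end at one atom: N8 (H9-N8 and C3-N8): 1.93, 1.38, 1.93, the transition state's the lowest of the three; H9 (H9-N8 and C9-H9): 0.93, 0.46, 0.93, the transition state's the lowest of the three. Lowest at the transition state, by 0.10 or more against both ends, in 95, neither lowest nor highest by that much in 5, highest in 0: that is how the sum of the orders of an atom's changing bonds stands in every 100 named atoms, in the steps computed for this set as this one was, that have two or more such bonds and are more negative at the transition state than at either end of the path; N8 is among the 95 with the lowest sum at the transition state. For the passage of H9 across the ring of four atoms the computed result is a barrier of 81.4 kcal/mol in electronic energy above the separated molecules at ωB97M-V/def2-TZVP//B3LYP-D3(BJ)/def2-SVP in the gas phase.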